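How far along its path does the saddle point of this step lie, and where does that place the step among the others of its class?

At the reactant end of the path, before any bond has started to change, no bond joins the two partners, and the whole change as drawn is `[Cl:9][C:6][Cl:1].CCOC(=O)[C:2]#[CH:4]>>CCOC(=O)[C:2]1=[CH:4][C@@:6]1([Cl:9])[Cl:1]`. The step drawn here, read from left to right, is an addition of a singlet carbene to an alkyne (a cyclopropene forms).

One partner is the carbene `[Cl:9][C:6][Cl:1]`. Its carbon, C6, carries the two chlorine atoms Cl9 and Cl1 and nothing else: it has two bonds, bears no hydrogen and has no formal charge. The other partner is the alkyne `CCOC(=O)[C:2]#[CH:4]`, the ethyl ester of a terminal alkyne. Its triple bond joins C2 and C4. C4 is the terminal carbon and bears one hydrogen. C2 is the inner carbon and bears the ester group: the carbonyl carbon of that group is bonded directly to C2, and the single-bonded oxygen of the group carries the ethyl group. Of the three carbons that take part, then, one holds two chlorine atoms, one holds a hydrogen and one holds a carbonyl carbon.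

Now to what changes. C6 has to end up bonded to both alkyne carbons. C6-C4 forms as a new bond, and C6-C2 forms as a new bond, so C2, C4 and C6 close a three-membered ring. Two bonds form, and no bond breaks as drawn. C4-C2, drawn triple in the alkyne, is drawn double in the product `CCOC(=O)[C:2]1=[CH:4][C@@:6]1([Cl:9])[Cl:1]`. That double bond lies inside the ring, with the ester group still on C2 and the hydrogen still on C4. C6 is now a ring carbon with four single bonds: two to the ring carbons C2 and C4, and two to the chlorine atoms Cl9 and Cl1. Both new bonds end on C6. The ester group and its ethyl group are drawn the same on both sides of the arrow. No atom leaves: the product holds every atom of both partners.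

How far a bond has come means the share that it has made of its change in Wiberg bond order between the path's two ends; energies are electronic, at B3LYP-D3(BJ)/def2-SVP, in the gas phase, counted from the complex of the two partners. This step's barrier is 2.5 kcal/mol and its reaction energy -64.1 kcal/mol. At the saddle point C6-C4 measures 2.25 Å (bond order 0.24) and C6-C2 measures 2.68 Å (bond order 0.17). On the mean the two forming bonds have come 19% of their way at the saddle point; the 45 steps of its class computed alike show a median of 26%, eight of ten between 18% and 31%: this step lies at the lower edge of that span. Of these steps the half with a reaction energy of -66.8 kcal/mol or under has its saddle points at a median of 26%, the other half at 24%: in this class the two halves do not part clearly; this step is of the less downhill half. Beside two other classes computed alike, from the most downhill on, each with its median reaction energy and the median of how far the bonds have come at its saddle points: this step's class, 45 steps: -66.8 kcal/mol, 26%; a ring closure of an alpha-diazoimine to a 1,2,3-triazole, 54 steps: -22.4 kcal/mol, 20%; a 1,5-electrocyclisation of a vinyldiazo compound to a 3H-pyrazole, 58 steps: -2.4 kcal/mol, 41%. At the more reliable ωB97M-V/def2-TZVP the median reaction energy for the 1,5-electrocyclisation of a vinyldiazo compound to a 3H-pyrazole would be about -9 kcal/mol in place of -2.4 kcal/mol.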